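How high is the barrier of the step `CC[C:7](=O)[N:1](C)/[CH:4]=[N:5]/C1CCC1>>CC[C:7](=O)[N:5](C1CCC1)/[CH:4]=[N:1]/C`, and how does the number vary with the kind of energy and the starting point of the count?

In the reactant, C7 is the carbonyl carbon of a propanoyl group and sits on N1, which also carries a methyl group. N1 is joined to C4, a carbon bearing one hydrogen, and C4 is double-bonded to N5, which carries a cyclobutyl ring. In the product, C7 sits on N5 and the double bond lies between C4 and N1. C7-N5 forms and C7-N1 breaks, while C4-N5 drops to a single bond and N1-C4 rises to a double bond.

The step drawn here, read from left to right, is a 1,3-shift of an acyl group between the two nitrogens of an amidine.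

From the structures one would expect the lone pair of N5 to attack C7. The forecaster pictured a cyclic transition state with C7 partly bonded to both nitrogens. The forecaster reasoned that the amidine would have to twist for N5 to reach C7, and that this would cost energy. It reasoned that the push of the amidine lone pair and the pull of the carbonyl oxygen should keep the climb in check. The forecaster judged the two sides to be close in energy since each is an acylated amidine. The forecaster reasoned that the cyclobutyl group beside the acyl group on N5 would be worse placed than the methyl group, so the step should run mildly uphill.

The setting, unless another is named: electronic energy, ωB97M-V/def2-TZVP//B3LYP-D3(BJ)/def2-SVP, the gas phase, with a barrier measured from the reactant at its lowest located minimum.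

The calculation finds a barrier of 40.9 kcal/mol at ωB97M-V/def2-TZVP//B3LYP-D3(BJ)/def2-SVP in the gas phase, in electronic energy, above the reactant at its lowest located minimum.

The blind forecast of 29.0 kcal/mol for the barrier in electronic energy above the reactant at its lowest located minimum at ωB97M-V/def2-TZVP//B3LYP-D3(BJ)/def2-SVP in the gas phase was 11.9 kcal/mol too low.

Next on the ladder of energies stands a barrier of 39.2 kcal/mol at ωB97M-V/def2-TZVP//B3LYP-D3(BJ)/def2-SVP in the gas phase, in electronic energy with zero-point energy, above the reactant at its lowest located minimum.

Enthalpy brings a barrier of 39.1 kcal/mol at ωB97M-V/def2-TZVP//B3LYP-D3(BJ)/def2-SVP in the gas phase, in enthalpy, above the reactant at its lowest located minimum.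

The harmonic treatment of free energy gives a barrier of 39.5 kcal/mol at ωB97M-V/def2-TZVP//B3LYP-D3(BJ)/def2-SVP in the gas phase, in free energy (harmonic, 1 atm), above the reactant at its lowest located minimum.

Handling the low modes after Grimme leads to a barrier of 39.4 kcal/mol at ωB97M-V/def2-TZVP//B3LYP-D3(BJ)/def2-SVP in the gas phase, in free energy (low modes after Grimme, 1 atm), above the reactant at its lowest located minimum.

The standard state of a free energy names the reference concentration or pressure at which each species is taken to be present, and for dissolved species this is as a rule a fixed molarity.

The molar standard state gives a barrier of 39.5 kcal/mol at ωB97M-V/def2-TZVP//B3LYP-D3(BJ)/def2-SVP in the gas phase, in free energy (harmonic, 1 M), above the reactant at its lowest located minimum.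

With the low modes treated after Grimme, the same standard state gives a barrier of 39.4 kcal/mol at ωB97M-V/def2-TZVP//B3LYP-D3(BJ)/def2-SVP in the gas phase, in free energy (low modes after Grimme, 1 M), above the reactant at its lowest located minimum.

The starting point of the count is a choice as well. The minimum at the reactant end of the path is a zero of its own, and from it the climb comes out as a barrier of 38.1 kcal/mol at ωB97M-V/def2-TZVP//B3LYP-D3(BJ)/def2-SVP in the gas phase, in electronic energy, above the minimum at the reactant end of the path.

Now to where the step leads. The path ends with a reaction energy of 3.5 kcal/mol at ωB97M-V/def2-TZVP//B3LYP-D3(BJ)/def2-SVP in the gas phase, in electronic energy, between the minima at the two ends of the path. Its counterpart is a reaction energy of 3.3 kcal/mol at B3LYP-D3(BJ)/def2-SVP in the gas phase, in electronic energy, between the minima at the two ends of the path. Another count gives a reaction energy of 2.9 kcal/mol at ωB97M-V/def2-TZVP//B3LYP-D3(BJ)/def2-SVP in the gas phase, in electronic energy, between the reactant and the product, each at its lowest located minimum.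

The blind forecast of 2.0 kcal/mol for the reaction energy in electronic energy between the reactant and the product, each at its lowest located minimum at ωB97M-V/def2-TZVP//B3LYP-D3(BJ)/def2-SVP in the gas phase was 0.9 kcal/mol too low, which counts as a hit.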